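The reaction `[H]/N=[C:3](/ON)[C:8](=[O:1])[NH:9]N>>[O+:1]#[C-:8].[H]/N=[C:3](/ON)[NH:9]N` expels carbon monoxide from the reactant `[H]/N=C(/ON)C(=O)NN` and gives the product `[H]/N=C(\NN)ON`. How high is the barrier, and what is the position of the transition state between the two sides? The RGD1 data set reports no path followed from this saddle point at a DFT level; it assigned the saddle point to this reaction with a trained classifier. The saddle point and the energies are the set's: electronic energies at B3LYP-D3/TZVP in the gas phase, each side as the set optimised it, each molecule on its own. Ours, at B3LYP-D3(BJ)/def2-SVP on the set's geometries, are the bond orders (Wiberg, IAO basis) and the IAO charges.

In the reactant the carbonyl carbon C8 is bonded to the imine carbon C3, to the nitrogen N9 and to the oxygen O1. In the products C8 keeps O1 alone, and N9 is bonded to C3. So C8-C3 breaks, N9-C8 breaks and N9-C3 forms. The three reacting atoms C3, C8 and N9 form a ring of three atoms at the transition state.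

The forecaster reasoned that breaking two sigma bonds within a triangle should be costly. It reasoned that the stabilisation of the amide unit would have to be given up before the new bond paid much back. The forecaster thought that the lone pair on N9 and the electrophilic character of C3 should ease the step somewhat, and that the amino group on N9 should help as well. The aminooxy group on C3 was expected to work slightly against this. For the geometry, the forecaster pictured the departing carbonyl unit as bound mainly through N9, so that N9-C8 would be only partly stretched. The contact N9-C3 was expected to be long but clearly bonding.

The ring comes next, and the optimised saddle point has lengths of 1.70 Å for N9-C3 and 1.71 Å for C8-C3 and 1.72 Å for N9-C8 at the transition state. On the forming bond: the forecast of 1.90 Å for N9-C3 came out 0.20 Å too long. The forecast of 1.65 Å for N9-C8 came out 0.07 Å too short, which counts as a hit. How far have the bonds changed there? The three forming and breaking bonds have made 43% of their change in bond order on average, and this is a central transition state.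

For the energy, the calculation finds an 87.3 kcal/mol barrier above the reactant. The blind forecast of 78.0 kcal/mol for the barrier came out 9.3 kcal/mol too low. Between the two sides lies an 18.0 kcal/mol reaction energy. The back reaction faces a reverse barrier of 69.3 kcal/mol above the separate products.

In short: a barrier of 87.3 kcal/mol above the reactant at B3LYP-D3/TZVP; a central transition state.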